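Study notes on one step, the reaction as drawn: `c1cc([C@]2(C)C(C)([C@@H](O)[C:9]([O:6][CH2:3][CH:7]=[CH2:4])=[CH:2]2)C)ccc1C(=O)O>>[O:6]=[C:9]1[C@@H:2]([CH2:4][CH:7]=[CH2:3])[C@](C(C)([C@H]1O)C)(C)c1ccc(C(=O)O)cc1`.

On seeing these structures, the forecaster thought of one concerted step. In kind, the step is a Claisen shift of an allyl enol ether.

What the drawing gives me: the reactant is a five-membered ring with a hydroxyl group, a gem-dimethyl carbon and a carbon bearing a methyl group and a para-carboxyphenyl group. O6 is bonded to C9 of the ring double bond between C9 and C2, and an allyl group is bonded to O6 through C3. Reading across to the product, C4-C2 forms and C3-O6 breaks. O6-C9 turns into a double bond and C9-C2 falls to a single bond. C7-C3 turns into a double bond and C4-C7 drops to a single bond. The product has a ketone at C9 and an allyl group on C2.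

Now the forecaster's case for the barrier. The forecaster thought that losing the ring double bond would help a little. It reasoned that the ring substituent on C9 should also lower the barrier slightly. The forecaster judged the para-carboxyphenyl group too remote to matter. The forecaster reasoned that C4 would have to approach C2 next to a quaternary carbon, and that this should add some cost. The forecaster concluded that these effects would roughly cancel, and that the barrier should lie close to that of the simple parent system.

For the geometry, the forecaster reasoned that bond breaking would outrun bond making. The forecaster pictured a somewhat dissociative transition state, with a loosely bound allyl fragment beside an enolate-like oxygen fragment. The carbon-oxygen bond should be clearly stretched there. The forecaster thought that the same cost of approach would keep the forming carbon-carbon bond long.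

Now the height of the barrier. The source of both energies and geometries is a neural network potential, OrbMol v2. The zero is the minimum at the start of the path, with gas-phase electronic energy, save where noted. The calculation arrives at a barrier that comes to 33.5 kcal/mol. The blind guess of 29.0 kcal/mol for the barrier proved 4.5 kcal/mol too low. The step comes with a -19.0 kcal/mol reaction energy between the path's two minima. The barrier is that of a single initial conformer.

Next, the bonds at the transition state. GFN2-xTB supplied the Wiberg bond orders. The pair that forms and breaks shows a C4-C2 bond order of 0.34 in the transition structure and a C3-O6 bond order of 0.39. The enol part of the reacting atoms holds an O6-C9 bond order of 1.43 beside a C9-C2 bond order of 1.41. The allyl part carries a C7-C3 bond order of 1.42 beside a C4-C7 bond order of 1.51.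

Last, the distances. The optimised reactant has C3-O6 measuring 1.42 Å at the start of the path, and the saddle point has a C3-O6 distance of 1.95 Å at the saddle point. The forecast of 2.00 Å for C3-O6 turned out 0.05 Å too long. For the carbon-carbon pair, the product has C4-C2 at 1.53 Å at the path's end, and the saddle point has C4-C2 of length 2.24 Å at the saddle point. The guess of 2.35 Å for C4-C2 lay 0.11 Å too long. The potential imitates ωB97M-V in def2-TZVPD. To agree with DFT on like steps, the energy of the saddle point was lowered by three tenths of a kcal/mol.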